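A forecaster working on this step has the drawn structures and the list of bonds that change, and it has no number from the calculation. The drawing is this: `[C@H]1(n2c(=O)n(c(=O)cc2)C)[C@H](O)[C@H]([C@H](S1)[C@H](O)[C@@H]([C@@]([O-:3])(OCC(F)(F)F)[NH+:6]1CCCC1)NC(=O)[C@@H](N)CO)O.[nH:9]1cccc[c:8]1=[O:7]>>[C@H]1(O)[C@@H]([C@H](O)[C@H](NC(=O)[C@@H](N)CO)[C@@](OCC(F)(F)F)([N:6]2CCCC2)[OH:3])S[C@@H](n2c(=O)n(c(=O)cc2)C)[C@@H]1O.c1ccc[n:9][c:8]1[OH:7]`. On the left, one carbon of the substrate carries O3 with a negative charge. The same carbon bears the trifluoroethoxy group and the pyrrolidine nitrogen N6, which has a positive charge and holds H6. The pyridone has H9 on N9 and O7 doubly bound to C8. On the right the two formal charges are gone. O3 bears the former H9, O7 bears the former H6, and neither N6 nor N9 has a hydrogen. Two bonds form, O3-H9 and H6-O7. Two break, N6-H6 and N9-H9. O7-C8 becomes single. The other atoms of the substrate stand on no list of bonds that change.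

In kind, the step is a proton relay via 2-pyridone which converts a zwitterionic tetrahedral adduct into the neutral one.

How large is the barrier, and how far do N6-H6 and N9-H9 stretch at the saddle point?

The forecaster pictured the pyridone as a two-point shuttle that gives H9 to O3 and takes H6 with O7. It pictured the two molecules held ready in a cyclic arrangement. It expected both protons to sit in short, charge-assisted contacts. It reasoned that the heavy atoms would need to move very little. It thought zero-point and thermal terms might remove part of the intrinsic barrier. The forecaster guessed a free energy barrier from this reasoning. The forecaster reasoned that O3 would remain strongly basic despite the trifluoroethoxy group, so H9 should be the proton moved furthest at the transition state. It expected N9-H9 to be clearly stretched there. The forecaster thought H6 would be strongly drawn to O7 only once the pyridone had developed anionic character. N6-H6 should thus be only moderately lengthened beyond its normal value.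

For the numbers that come now, gas-phase free energy (low modes treated after Grimme, 298 K, 1 atm) is meant, counted from the minimum at the start of the path, unless noted; in that minimum the molecules form a single complex. Behind energies and coordinates stands OrbMol v2, which is a neural network potential.

Overall the step comes with a reaction energy of -1.6 kcal/mol, between the minima at either end, with the products together as one complex. The calculation puts the climb at a barrier of 1.9 kcal/mol. The blind forecast of 2.5 kcal/mol for the barrier was 0.6 kcal/mol too high. The path was followed from one initial conformer.

Next come the two bonds that form. The optimised structures give O3-H9 of length 0.99 Å in the path's last minimum and H6-O7 at 1.00 Å at the product end. O3-H9 at the transition state, 1.16 Å, is shorter than H6-O7, 1.41 Å. Bond orders are of Wiberg's kind, by GFN2-xTB. The forming bonds show O3-H9 with a bond order of 0.49 at the saddle point and H6-O7 with a bond order of 0.25, with O7-C8 with a bond order of 1.34 beside them. The breaking bonds show N6-H6 with a bond order of 0.63 and N9-H9 with a bond order of 0.37.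

Now the lengths of the two bonds that break. For the proton on the substrate side the computation returns N6-H6 of length 1.05 Å at the path's start and N6-H6 at 1.13 Å in the transition structure. The guess of 1.15 Å for N6-H6 proved 0.02 Å too long. The proton on the pyridone side comes with N9-H9 measuring 1.05 Å at the reactant end and N9-H9 at 1.35 Å at the saddle. The forecast of 1.30 Å for N9-H9 lay 0.05 Å too short. The potential was built to copy ωB97M-V with def2-TZVPD. The energy of the saddle point was lowered by three tenths of a kcal/mol, a shift fitted to DFT on like steps.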